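`C=CC[N+:6](=[CH2:8])[O-:5].C/[CH:4]=[CH:2]/C(F)(F)F`

An allyl group sits on N6 of the nitrone `C=CC[N+:6](=[CH2:8])[O-:5]`, and N6 also carries O5 and the methylene end C8. The alkene `C/[CH:4]=[CH:2]/C(F)(F)F` bears a methyl group on C4 and a trifluoromethyl group on C2, and these two groups stand trans across the double bond as drawn. The product is `C=CC[N:6]1[CH2:8][C@H:2](C(F)(F)F)[C@@H:4](C)[O:5]1`. The step drawn here, read from left to right, is a 1,3-dipolar cycloaddition of a nitrone to an alkene. In the nitrone, N6 carries a formal positive charge, O5 a formal negative charge, and N6 is double-bonded to C8. The three atoms C8, N6 and O5 form the reacting unit of this partner, with C8 and O5 as its two ends. C8 carries two hydrogens, while C2 and C4 carry one hydrogen each and are the two ends of the reacting double bond. The labels pair the ends: C8 meets C2, the carbon with the trifluoromethyl group, and O5 meets C4, the carbon with the methyl group. C8-C2 forms and O5-C4 forms. C8-N6 drops to a single bond, and C2-C4 drops to a single bond. The double bond of the allyl group takes part in none of these changes. The product has a new ring of five atoms, made up of N6, C8, C2, C4 and O5, and the two formal charges are gone. C2 and C4 are now saturated ring carbons, each drawn with a defined configuration, and the allyl group remains on N6. Geometries from B3LYP-D3(BJ)/def2-SVP; on them electronic energies in the gas phase, barriers from the complex of the two partners. From the separated molecules this step's barrier at B3LYP-D3(BJ)/def2-SVP reads 1.1 kcal/mol; they first bind to a complex 10.7 kcal/mol below them, and from that complex the barriers here are counted. The depth of the complex is no sharp number here: in a double-zeta basis close partners borrow each other's basis functions, and that lowers both the complex and the transition state by a few kcal/mol against the separated molecules. From B3LYP-D3(BJ)/def2-SVP to B3LYP-D3(BJ)/def2-TZVP this step's barrier goes from 11.8 kcal/mol to 14.7 kcal/mol: by +2.9 kcal/mol. The 386 steps of its class computed alike show +2.5 kcal/mol in the median for that change, eight of ten between +1.7 kcal/mol and +3.1 kcal/mol: this step lies inside that span. Add the class's median to a barrier at B3LYP-D3(BJ)/def2-SVP: in eight of ten or more of these steps the sum lay within 0.8 kcal/mol of the barrier at B3LYP-D3(BJ)/def2-TZVP; on a next step of the class allow for as much. This step's own sum, 14.3 kcal/mol, misses its barrier at B3LYP-D3(BJ)/def2-TZVP by 0.4 kcal/mol: within the allowance; with nothing added the two barriers lie 2.9 kcal/mol apart; this step is one of the 386 steps counted.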